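Notes to self, one step. Drawn as `CC[C:7](C)=[N+:2]=[N-:1].FC(F)C[C:3]#[CH:6]>>CC[C@@:7]1(C)[N:2]=[N:1][CH:6]=[C:3]1CC(F)F`, the diazo carbon C7 carries a methyl group and an ethyl group, with N2 next to it and N1 at the end of the chain. On the alkyne, C6 is the terminal carbon with its one hydrogen, and C3 carries a methylene group that leads on to a carbon with two fluorines. As drawn, from left to right, this step is a 1,3-dipolar cycloaddition of a diazo compound to an alkyne. C7-C3 forms and N1-C6 forms, so C7, N2, N1, C6 and C3 end up in a five-membered ring as drawn. C7-N2 drops to a single bond, C3-C6 drops from a triple to a double bond, C7 keeps its methyl and ethyl groups as a ring carbon, and C3 keeps the fluorinated side chain.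

The saddle point and the minima on both sides were optimised at B3LYP-D3(BJ)/def2-SVP in the gas phase, and every other level here is a single point on those geometries. At the saddle point the reacting atoms form a ring of five atoms. How high is the barrier at the level of the geometries, what is the reaction energy, and how far does each number differ from level to level?

What follows is electronic energy at B3LYP-D3(BJ)/def2-SVP in the gas phase, with each barrier counted from the separated molecules, wherever nothing else is named. The step has a barrier that comes to 9.4 kcal/mol above the separated molecules, in electronic energy at B3LYP-D3(BJ)/def2-SVP in the gas phase. The whole conversion carries a reaction energy of -57.9 kcal/mol between the separate, relaxed molecules of the two sides, in electronic energy at B3LYP-D3(BJ)/def2-SVP in the gas phase.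

Start with the two levels whose names differ from the geometry's own in the basis set alone. The first of them gives the step a barrier that comes to 8.3 kcal/mol above the separated molecules, in electronic energy at B3LYP-D3(BJ)/6-31G(d)//B3LYP-D3(BJ)/def2-SVP in the gas phase. From B3LYP-D3(BJ)/def2-SVP to B3LYP-D3(BJ)/6-31G(d)//B3LYP-D3(BJ)/def2-SVP the barrier, counted from the separated molecules, falls by 1.1 kcal/mol; both barriers are in electronic energy in the gas phase. The conversion comes with a reaction energy of -61.5 kcal/mol between the separate, relaxed molecules of the two sides, in electronic energy at B3LYP-D3(BJ)/6-31G(d)//B3LYP-D3(BJ)/def2-SVP in the gas phase.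

The second gives a barrier that comes to 11.7 kcal/mol above the separated molecules, in electronic energy at B3LYP-D3(BJ)/def2-TZVP//B3LYP-D3(BJ)/def2-SVP in the gas phase. From B3LYP-D3(BJ)/def2-SVP to B3LYP-D3(BJ)/def2-TZVP//B3LYP-D3(BJ)/def2-SVP the barrier, counted from the separated molecules, rises by 2.3 kcal/mol; both barriers are in electronic energy in the gas phase. The conversion comes with a reaction energy of -52.1 kcal/mol between the separate, relaxed molecules of the two sides, in electronic energy at B3LYP-D3(BJ)/def2-TZVP//B3LYP-D3(BJ)/def2-SVP in the gas phase.

Two levels remain, each with a functional of its own. One of them gives a barrier that comes to 14.3 kcal/mol above the separated molecules, in electronic energy at M06-2X/def2-TZVP//B3LYP-D3(BJ)/def2-SVP in the gas phase. From B3LYP-D3(BJ)/def2-SVP to M06-2X/def2-TZVP//B3LYP-D3(BJ)/def2-SVP the barrier, counted from the separated molecules, rises by 4.9 kcal/mol; both barriers are in electronic energy in the gas phase. For the conversion there is a reaction energy of -55.6 kcal/mol between the separate, relaxed molecules of the two sides, in electronic energy at M06-2X/def2-TZVP//B3LYP-D3(BJ)/def2-SVP in the gas phase.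

The remaining one gives a barrier that comes to 12.3 kcal/mol above the separated molecules, in electronic energy at ωB97X-D/6-311+G(d,p)//B3LYP-D3(BJ)/def2-SVP in the gas phase. For the conversion there is a reaction energy of -61.5 kcal/mol between the separate, relaxed molecules of the two sides, in electronic energy at ωB97X-D/6-311+G(d,p)//B3LYP-D3(BJ)/def2-SVP in the gas phase. From B3LYP-D3(BJ)/def2-SVP to ωB97X-D/6-311+G(d,p)//B3LYP-D3(BJ)/def2-SVP the barrier, counted from the separated molecules, rises by 2.9 kcal/mol; both barriers are in electronic energy in the gas phase.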